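Look at the drawing first: `C[C:2]1=[C:5](C(F)(F)F)[C:7](=[O:10])[C:3](=[O:9])[O:8]1>>C[C:2]([C:5](C(F)(F)F)=[C:7]=[O:10])=[O:8].[C-:3]#[O+:9]`. On the left stands a five-membered ring made of C2, C5, C7, C3 and O8. C2 carries a methyl group and is double-bonded to C5, which carries a trifluoromethyl group. C7 and C3 are neighbouring carbonyl carbons, with O10 on C7 and O9 on C3. C3 is also tied to the ring oxygen O8.

As drawn, from left to right, this step is a loss of carbon monoxide from a furan-2,3-dione to an alpha-oxoketene.

Two bonds break, O8-C3 and C3-C7, so C3 leaves the ring with O9 as carbon monoxide. What stays behind is an open chain. In it, C7-C5 rises to a double bond, C5-C2 drops to a single bond, and O8-C2 rises to a double bond.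

A chemist with only this drawing would start by weighing what is paid against what is won. The forecaster reasoned that the very strong triple bond of carbon monoxide should pay for the two bonds lost. The forecaster expected the trifluoromethyl group on C5 to stabilise the developing ketene and the methyl group on C2 to stabilise the ketone forming there. The forecaster reasoned that the two neighbouring carbonyls repelled each other and left the reactant uncomfortable. It expected this discomfort to ease both the barrier and the energy cost of the step. The forecaster reasoned that the step should still end mildly uphill, with two single bonds traded for one triple bond and a ketene.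

So how high is the climb? Unless something else is named, an energy here is an electronic energy at ωB97M-V/def2-TZVP on geometries from B3LYP-D3(BJ)/def2-SVP in the gas phase, and a barrier is counted from the reactant at its lowest located minimum. For this step the calculation gives a barrier of 27.7 kcal/mol in electronic energy above the reactant at its lowest located minimum at ωB97M-V/def2-TZVP//B3LYP-D3(BJ)/def2-SVP in the gas phase. The blind forecast of 33.0 kcal/mol for the barrier in electronic energy above the reactant at its lowest located minimum at ωB97M-V/def2-TZVP//B3LYP-D3(BJ)/def2-SVP in the gas phase came out 5.3 kcal/mol too high.

Next comes the level of theory. The barrier in electronic energy above the reactant at its lowest located minimum in the gas phase, always with the saddle point and the minima on both sides as optimised at B3LYP-D3(BJ)/def2-SVP, comes to 28.3 kcal/mol at B3LYP-D3(BJ)/def2-SVP, 27.5 kcal/mol at B3LYP/6-31G(d), 28.3 kcal/mol at M06-2X/def2-TZVP and 27.7 kcal/mol at ωB97M-V/def2-TZVP. Going from B3LYP-D3(BJ)/def2-SVP to B3LYP/6-31G(d)//B3LYP-D3(BJ)/def2-SVP, in electronic energy in the gas phase, moves the barrier, counted from the reactant at its lowest located minimum, by 0.8 kcal/mol, which counts as about the same. Next, going from B3LYP-D3(BJ)/def2-SVP to M06-2X/def2-TZVP//B3LYP-D3(BJ)/def2-SVP, in electronic energy in the gas phase, moves the barrier, counted from the reactant at its lowest located minimum, by 0.0 kcal/mol, which counts as about the same.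

Solvent comes last, and the calculation has four settings for it. Going from the gas phase to a conductor-like polarizable continuum model of toluene at B3LYP-D3(BJ)/def2-SVP, in electronic energy, raises the barrier, counted from the reactant at its lowest located minimum, by 2.2 kcal/mol. Beside that, going from the gas phase to the SMD (solvation model based on density) continuum model of toluene at B3LYP-D3(BJ)/def2-SVP, in electronic energy, raises the barrier, counted from the reactant at its lowest located minimum, by 3.2 kcal/mol. Then, going from the gas phase to a conductor-like polarizable continuum model of acetonitrile at B3LYP-D3(BJ)/def2-SVP, in electronic energy, raises the barrier, counted from the reactant at its lowest located minimum, by 4.1 kcal/mol. Last among these, going from the gas phase to the SMD (solvation model based on density) continuum model of acetonitrile at B3LYP-D3(BJ)/def2-SVP, in electronic energy, raises the barrier, counted from the reactant at its lowest located minimum, by 5.5 kcal/mol.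

Where does the step lead once carbon monoxide has gone? The path ends with an 18.3 kcal/mol reaction energy in electronic energy between the minima at the two ends of the path at B3LYP-D3(BJ)/def2-SVP in the gas phase. Its two ends also show an 11.8 kcal/mol reaction energy in electronic energy between the minima at the two ends of the path at ωB97M-V/def2-TZVP//B3LYP-D3(BJ)/def2-SVP in the gas phase. The two sides stand at a 13.9 kcal/mol reaction energy in electronic energy between the separate, relaxed molecules of the two sides at ωB97M-V/def2-TZVP//B3LYP-D3(BJ)/def2-SVP in the gas phase. The blind forecast of 6.0 kcal/mol for the reaction energy in electronic energy between the separate, relaxed molecules of the two sides at ωB97M-V/def2-TZVP//B3LYP-D3(BJ)/def2-SVP in the gas phase came out 7.9 kcal/mol too low.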